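What changes in each of the two computed steps laid end to end from `C[C:7](=[O:1])[C:5](C)([CH3:6])[C-:4]=[NH2+:3]`, what do the two saddle points look like, and how high do the barriers stand?

C6-C5 breaks, and the answer begins at that bond. With labels the starting molecule is `C[C:7](=[O:1])[C:5](C)([C-:4]=[NH2+:3])[CH3:6]`. C5 is a carbon with four carbon neighbours: the carbonyl carbon C7 of an acetyl group, an unlabelled methyl group, the methyl carbon C6, and C4. C4 has two neighbours as drawn, C5 and N3, and bears a formal negative charge. N3 is drawn with a double bond to C4, carries two hydrogens and bears the formal positive charge. C6 and C4 are both bonded to C5 and have no bond to each other. In step 1 C6-C4 forms and C6-C5 breaks. The molecule that this gives is `CC(=O)/C(C)=C(\C)N`, with labels `C[C:7](=[O:1])/[C:5](C)=[C:4](/[NH2:3])[CH3:6]`. Read off the drawing: the methyl carbon C6 now stands on C4, and C5 keeps the acetyl group and one methyl group. C5-C4 rises to a double bond. C4-N3 drops to a single bond. Both formal charges are gone, and N3 is the nitrogen of a plain amino group on the double bond. The acetyl group, with C7 and O1, is drawn alike on both sides of this step. One molecule gives one molecule, with all atoms kept.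

What does the saddle point between these two drawings look like? Three of the labelled atoms, C6, C5 and C4, form a ring there, and N3 stands outside it. How far is C6 from each of its two carbon partners? The optimised saddle point has 2.02 Å for C6-C5 and 1.92 Å for C6-C4 at the saddle point of step 1. For the amount of bonding a second measure comes in: the bond orders are of Wiberg's kind, in the IAO basis and the charges are IAO charges, at B3LYP-D3(BJ)/def2-SVP on the data set's geometries. On the two bonds to the methyl carbon, the analysis shows a bond order of 0.44 for C6-C5 at the saddle point of step 1 and a bond order of 0.51 for C6-C4. For the other two bonds it shows a bond order of 1.32 for C4-N3 and a bond order of 1.34 for C5-C4.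

How high does this saddle point stand? All energies here are electronic energies, without zero-point or thermal corrections, at B3LYP-D3/TZVP in the gas phase; a barrier counts from the molecule before its step, optimised on its own. The RGD1 data set reports no path followed from any of these saddle points at a DFT level: it tied each to its reaction by a trained classifier; the energies, at B3LYP-D3/TZVP, are the set's; the bond orders and charges, at B3LYP-D3(BJ)/def2-SVP on its geometries, are ours. The data set lists step 1 in the opposite direction: there the side told here as the reactant is listed as the product, and the barrier told here is counted from the data set's own energies of the saddle point and of that side. The calculation finds a barrier of 36.6 kcal/mol for step 1. The step comes with a reaction energy of -42.1 kcal/mol for step 1. The way back has a reverse barrier of 78.7 kcal/mol for step 1.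

Labels run through the whole chain; which of several like atoms carries a label into the next step is our convention and no finding.

Now the second step, read from the drawing of its reactant. O1 is the carbonyl oxygen on C7, C7 is bonded to C5, and C5 is doubly bonded to C4. O1, C7, C5 and C4 make a row of four atoms, with O1 and C4 as its two unbonded outer members. In step 2 C4-O1 forms. The result is `CC1=C(C)[C@@](C)(N)O1`, with labels `C[C:7]1=[C:5](C)[C@:4]([NH2:3])([CH3:6])[O:1]1`. The new bond closes a ring of four atoms: O1, C7, C5 and C4. Inside it the drawn double bonds have shifted. C7-O1 drops to a single bond. C7-C5 rises to a double bond. C5-C4 drops to a single bond. C4 is now a carbon with four single bonds, to O1, C5, N3 and C6, and the drawing marks it as a stereocentre. The amino group and the methyl carbon C6 stay on C4. C7 and C5 each carry one methyl group. From the first structure to the last, by the labels: C6-C4 and C4-O1 are there at the end and were not at the start; C6-C5 was there at the start and is not at the end.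

At the saddle point of the second step the reacting atoms form a ring of four atoms. How close are O1 and C4 in that picture? The optimised structure has a C4-O1 distance of 2.10 Å at the saddle point of step 2, with a bond order of 0.32 for C4-O1. Around the ring the other three bonds show a bond order of 1.31 for C7-O1, a bond order of 1.52 for C7-C5 and a bond order of 1.04 for C5-C4. And the energies of this step? The climb comes out as a barrier of 33.2 kcal/mol for step 2. The step has a reaction energy of 26.2 kcal/mol for step 2. The way back from the ring has a reverse barrier of 7.0 kcal/mol for step 2.

With the last structure reached, the two steps can be set on one scale. We have joined these steps, which the data set holds as separate entries: one entry's product is the next entry's reactant, and its energies in the two entries agree within 0.05 kcal/mol. The numbers do not say that a molecule would take this road. How is a height on the joined profile made? The product of step 1 lies 42.1 kcal/mol below the starting molecule; step 2's barrier is 33.2 kcal/mol; so its saddle point lies 8.9 kcal/mol below the starting molecule. Where is the top of the profile? The highest point of this chain is the saddle point of step 1, 36.6 kcal/mol above the starting molecule. On where the last structure stands: this chain ends 15.9 kcal/mol below the starting molecule. On the two steps side by side: step 1 has the largest barrier, 36.6 kcal/mol, which is also the largest rise to any later saddle point: judged by electronic energy, it is the slowest step of this chain.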